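Which of the four bonds at stake in this step has actually moved by the time the top of the climb is reached?

As drawn, the step is `CO[c:1]1nc[cH:3][n:6][n:2]1.c1cncc(C[C:9]#[CH:8])c1>>CO[c:1]1nc[cH:3][cH:8][c:9]1Cc1cccnc1.[N:6]#[N:2]`. To name the players, partner A is `CO[c:1]1nc[cH:3][n:6][n:2]1`, which bears C1, N2, C3 and N6, and partner B is `[CH:8]#[C:9]Cc1cccnc1`, which bears C8 and C9. As drawn, from left to right, this step is a Diels-Alder reaction of a triazine or pyridazine with an alkyne in which dinitrogen leaves in the same kinetic step. From the saddle point the path followed at this level leads down to the aromatic ring and dinitrogen and passes the bicyclic adduct's geometry without stopping at a minimum.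

Start with what the drawing settles. C1-C9 and C3-C8 must form, C1-N2 and N6-C3 must break, and N2 leaves with N6 as dinitrogen. The six-membered ring of partner A carries a methoxy group on C1 and a hydrogen on C3. In partner B, C8 is the alkyne end and carries a hydrogen, while C9 carries the methylene bridge to the pyridine ring. So the two ends of the triple bond differ, and so do the two ring carbons they must reach. What the drawing leaves open is plain enough. Do both new bonds take shape at an equal pace? Do the ring bonds stretch while the new bonds are still long?

Before any geometry is trusted, it has to be a saddle point: the optimised structure has a single imaginary frequency of 529i cm-1. What moves in that mode? Of the stretching of the four forming and breaking bonds in the imaginary mode, C3-C8 makes up 67%, and of the stretching of the four forming and breaking bonds in the imaginary mode, C1-C9 makes up 30%.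

Now the distances. C3-C8 at the transition state, 2.00 Å, is shorter than C1-C9, 2.32 Å. The ring bonds begin at a C1-N2 distance of 1.34 Å at the reactant end of the path and an N6-C3 distance of 1.33 Å. At the saddle point, C1-N2 at the transition state, 1.38 Å, and N6-C3, 1.39 Å, are about the same.

Now for the bonds themselves: by bond order is meant the Wiberg bond order in the IAO basis, by charge the IAO charge, at B3LYP-D3(BJ)/def2-SVP. How far has each bond come? C3-C8 has made 32% of its change in bond order at the transition state, and C1-C9 has made 21% of its change in bond order. Of the ring bonds, N6-C3 has made 18% of its change in bond order, and C1-N2 has made 12% of its change in bond order. The four forming and breaking bonds have made 21% of their change in bond order on average. How even is that progress? The calculation assigns a synchronicity of 0.82 at the transition state. This is an early transition state, and the path runs in two stages through a single transition state, with no minimum between them.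

What about the sequence along the path? Along the path N6-C3 lags behind C3-C8, and along the path C1-N2 lags behind C1-C9. As for the two ring bonds, along the path N6-C3 and C1-N2 change together.

Does charge pass between the partners on the way up? Partner B has given up 0.03 e of charge at the transition state, and partner A has taken up 0.03 e of charge at the transition state.

Only now comes the height of the climb. Unless something else is named, an energy here is an enthalpy at ωB97M-V/def2-TZVP on geometries from B3LYP-D3(BJ)/def2-SVP in the gas phase and a barrier is counted from the complex of the two partners. The calculation gives a barrier of 31.2 kcal/mol above the complex of the two partners, in enthalpy at ωB97M-V/def2-TZVP//B3LYP-D3(BJ)/def2-SVP in the gas phase.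

And where does the step end? The path closes with a reaction energy that comes to -96.0 kcal/mol between the minima at the two ends of the path, in enthalpy at ωB97M-V/def2-TZVP//B3LYP-D3(BJ)/def2-SVP in the gas phase.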